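Question: which bonds between the labelled atoms are made and broken in `O=[S:1]1(=O)[CH2:10][CH:3]=[CH:9][CH:4]=[C:2](c2ccc(Br)cc2)[CH2:7]1>>O=[S:1]=O.Brc1ccc([C:2](/[CH:4]=[CH:9]\[CH:3]=[CH2:10])=[CH2:7])cc1`, and what barrier does this step have? As drawn, from left to right, this step is a cheletropic loss of sulfur dioxide from a 2,7-dihydrothiepine 1,1-dioxide to a hexa-1,3,5-triene whose middle double bond is cis along the chain. The bonds that break are C10-S1 and C7-S1, the two links that hold sulfur in the ring, and no bond forms between atoms that stand apart in the reactant. The reactant is a seven-membered ring of S1, C10, C3, C9, C4, C2 and C7. S1 is a sulfonyl sulfur with two oxygen atoms doubly bonded to it, and it stands between the two methylene carbons of the ring, C10 and C7. C10 is attached to C3, and C3 is doubly bonded to C9. C9 is singly bonded to C4, and C4 is doubly bonded to C2. C2 carries a para-bromophenyl group and is singly bonded to C7. S1 leaves bearing only its two oxygen atoms, as sulfur dioxide. C10-C3 rises to a double bond, C3-C9 drops to a single bond, C9-C4 rises to a double bond, C4-C2 drops to a single bond, and C2-C7 rises to a double bond. C10 and C7 are now the terminal methylene carbons of an open chain of six carbons, and C2 bears the para-bromophenyl group at an inner position of that chain. Both barriers are electronic energies in the gas phase, counted from the reactant at its lowest located minimum, on geometries from B3LYP-D3(BJ)/def2-SVP. +16.9 kcal/mol: by so much this step's barrier moves from B3LYP-D3(BJ)/def2-SVP, 21.2 kcal/mol, to ωB97M-V/def2-TZVP, 38.1 kcal/mol. For that change the class's median is +16.9 kcal/mol over 109 steps computed alike; eight of ten lie between +16.1 kcal/mol and +17.3 kcal/mol; this step lies inside that span. For a next step computed alike expect the barrier at ωB97M-V/def2-TZVP within 0.8 kcal/mol of its barrier at B3LYP-D3(BJ)/def2-SVP plus the class's median: the sum lay that near in eight of ten or more of the steps counted. Left as it stands, this step's 21.2 kcal/mol at B3LYP-D3(BJ)/def2-SVP lies 16.9 kcal/mol from its barrier at ωB97M-V/def2-TZVP; the class's median added gives a sum of 38.1 kcal/mol, 0.0 kcal/mol away: within the allowance. This step is one of the 109 steps counted.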